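What is actually on the page? The reaction as drawn is `Br[c:5]1[cH:6][cH:1]o[cH:3]1.CC[C:4](C)=[S:7]>>CC[C@@:4]1(C)[C@H:1]2O[C@H:3]([C:5](Br)=[CH:6]2)[S:7]1`. The bromine sits on C5, and C5 stands next to C3 and C6. C1 and C3 each carry one hydrogen and flank the ring oxygen of the five-membered ring. On the other partner, C4 carries a methyl and an ethyl group, and S7 is bonded to C4 alone. Two bonds form, C1-C4 and C3-S7. C4-S7 drops to a single bond, and so do C1-C6 and C5-C3, while C6-C5 rises to a double bond. As drawn, from left to right, this step is a hetero-Diels-Alder reaction of a diene with a thiocarbonyl compound. At the transition state the reacting atoms form a ring of six atoms, exo with ethyl as the reference group.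

What has to be known next? How high is the barrier of this saddle point, and what exactly is being counted when someone quotes it? A barrier needs its terms named. The setting, unless another is named: electronic energy, ωB97M-V/def2-TZVP//B3LYP-D3(BJ)/def2-SVP, the gas phase, with a barrier measured from the separated molecules. That setting yields a barrier of 12.6 kcal/mol in electronic energy above the separated molecules at ωB97M-V/def2-TZVP//B3LYP-D3(BJ)/def2-SVP in the gas phase.

Is a bare electronic energy enough? Including the zero-point term yields a barrier of 13.8 kcal/mol in electronic energy with zero-point energy above the separated molecules at ωB97M-V/def2-TZVP//B3LYP-D3(BJ)/def2-SVP in the gas phase. A check on the shift: going from electronic energy to electronic energy with zero-point energy at B3LYP-D3(BJ)/def2-SVP in the gas phase raises the barrier, counted from the separated molecules, by 1.2 kcal/mol. The enthalpy of activation is the enthalpy difference between the saddle point and the separated molecules, which counts the vibrational and thermal terms along with the electronic energy. For this step the calculation places it at a barrier of 13.2 kcal/mol in enthalpy above the separated molecules at ωB97M-V/def2-TZVP//B3LYP-D3(BJ)/def2-SVP in the gas phase. Again the shift needs checking: going from electronic energy to enthalpy at B3LYP-D3(BJ)/def2-SVP in the gas phase moves the barrier, counted from the separated molecules, by 0.6 kcal/mol: the two values count as about the same.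

And free energy? The harmonic treatment yields a barrier of 27.9 kcal/mol in free energy (harmonic, 1 atm) above the separated molecules at ωB97M-V/def2-TZVP//B3LYP-D3(BJ)/def2-SVP in the gas phase. Its shift is plain too: going from electronic energy to free energy (harmonic, 1 atm) at B3LYP-D3(BJ)/def2-SVP in the gas phase raises the barrier, counted from the separated molecules, by 15.3 kcal/mol. Does the treatment of the low modes matter? After Grimme, the calculation has a barrier of 28.1 kcal/mol in free energy (low modes after Grimme, 1 atm) above the separated molecules at ωB97M-V/def2-TZVP//B3LYP-D3(BJ)/def2-SVP in the gas phase. What of the standard state? The harmonic treatment then has a barrier of 26.0 kcal/mol in free energy (harmonic, 1 M) above the separated molecules at ωB97M-V/def2-TZVP//B3LYP-D3(BJ)/def2-SVP in the gas phase. With the low modes after Grimme, the same standard state brings a barrier of 26.2 kcal/mol in free energy (low modes after Grimme, 1 M) above the separated molecules at ωB97M-V/def2-TZVP//B3LYP-D3(BJ)/def2-SVP in the gas phase.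

One question remains about the barrier: what do other levels make of the same structures? On the geometries optimised at B3LYP-D3(BJ)/def2-SVP, the saddle point's and those of the minima on both sides, the barrier in electronic energy above the separated molecules in the gas phase comes to 8.6 kcal/mol at B3LYP-D3(BJ)/def2-SVP, 19.1 kcal/mol at B3LYP/6-31G(d), 8.9 kcal/mol at B3LYP-D3(BJ)/6-31G(d), 12.5 kcal/mol at B3LYP-D3(BJ)/def2-TZVP and 12.6 kcal/mol at ωB97M-V/def2-TZVP. How far does each one stand from the reference? With B3LYP-D3(BJ)/def2-SVP as the reference, B3LYP/6-31G(d)//B3LYP-D3(BJ)/def2-SVP gives a barrier, counted from the separated molecules, that is 10.5 kcal/mol higher, in electronic energy in the gas phase. Next, with B3LYP-D3(BJ)/def2-SVP as the reference, B3LYP-D3(BJ)/6-31G(d)//B3LYP-D3(BJ)/def2-SVP moves the barrier, counted from the separated molecules, by no more than 0.3 kcal/mol, in electronic energy in the gas phase: the two values count as about the same. Then, with B3LYP-D3(BJ)/def2-SVP as the reference, B3LYP-D3(BJ)/def2-TZVP//B3LYP-D3(BJ)/def2-SVP gives a barrier, counted from the separated molecules, that is 3.9 kcal/mol higher, in electronic energy in the gas phase.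

Where does the step lead? The path has a reaction energy of -5.3 kcal/mol in electronic energy between the minima at the two ends of the path at B3LYP-D3(BJ)/def2-SVP in the gas phase. It also has a reaction energy of -10.6 kcal/mol in electronic energy between the minima at the two ends of the path at ωB97M-V/def2-TZVP//B3LYP-D3(BJ)/def2-SVP in the gas phase.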